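`c1cc([C:2]2=[CH:3][C@@H:1]([SiH3:6])[CH:5]=[CH:4]2)ccn1`

The silyl group sits on C1, the one saturated carbon of the ring. C1 has two ring neighbours, C3 and C5. The pyridine ring hangs on C2. C3 links C2 to C1 on one side, and C4 and C5 link them on the other. As drawn, the ring double bonds are C2-C3 and C5-C4. I write the step down before I say anything about it: `c1cc([C:2]2=[CH:3][C@@H:1]([SiH3:6])[CH:5]=[CH:4]2)ccn1>>c1cc([C:2]2=[CH:4][C@H:5]([SiH3:6])[CH:1]=[CH:3]2)ccn1`.

Now I read the changes off the drawing. Si6-C5 forms. Si6-C1 breaks. C1-C3 rises to a double bond, and so does C4-C2. C5-C4 drops to a single bond, and so does C2-C3. So silicon moves from C1 to its neighbour C5, and the drawn double bonds shift with it. As drawn, from left to right, this step is a [1,5]-sigmatropic shift of a silyl group around a cyclopentadiene ring.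

What would someone say from the structures alone? The forecaster pictured silicon bridging C1 and C5 at the saddle point. It reasoned that the pyridine ring would bias the geometry toward neither end of the path. It concluded that the transition state would be central. It expected Si6-C5 and Si6-C1 to change together, in a single stage with no intermediate. It guessed the height of the barrier from the long, polarisable carbon-silicon bond.

I commit to the path now, point by point. I fix my terms for the energies. Unless something else is named, an energy here is an electronic energy at B3LYP-D3(BJ)/def2-SVP in the gas phase, and a barrier is counted from the minimum at the reactant end of the path. I fix them for the bonds as well. The charges are IAO charges and the bond orders are of Wiberg's kind, in the IAO basis.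

I look at Si6-C5 and Si6-C1. 3% into the stretch of the path in which the bonds change, the electronic energy at B3LYP-D3(BJ)/def2-SVP in the gas phase stands at 2.6 kcal/mol above the minimum at the reactant end of the path; Si6-C5 is 2.57 Å long (bond order 0.07), Si6-C1 is 1.94 Å long (0.76).

Where does the transition state lie? The transition state lies at 50% of the stretch of the path in which the bonds change. Its place on the path, then: the blind forecast that the transition state would be central holds: judged by how far the bond changes have come, the transition state is central.

How high is that point? The calculation gives a 14.2 kcal/mol barrier in electronic energy above the minimum at the reactant end of the path at B3LYP-D3(BJ)/def2-SVP in the gas phase. Beside it stands a 12.6 kcal/mol barrier in electronic energy above the minimum at the reactant end of the path at ωB97M-V/def2-TZVP//B3LYP-D3(BJ)/def2-SVP in the gas phase. The blind forecast of 14.0 kcal/mol for the barrier in electronic energy above the minimum at the reactant end of the path at B3LYP-D3(BJ)/def2-SVP in the gas phase came out 0.2 kcal/mol too low, which counts as a hit.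

Do Si6-C5 and Si6-C1 change together or one after the other? Si6-C5 is half changed at 50% of the stretch of the path in which the bonds change, and Si6-C1 is half changed at 50% of that stretch. The blind forecast that the two bonds would change together along the path is left without a verdict here. The forecast that the path would run in one stage holds: along the path the bonds change in one stage.

I go back to Si6-C5 and Si6-C1 once more, beyond the saddle point. 73% into the stretch of the path in which the bonds change, the electronic energy at B3LYP-D3(BJ)/def2-SVP in the gas phase stands at 8.6 kcal/mol above the minimum at the reactant end of the path; Si6-C5 is 1.99 Å long (bond order 0.69), Si6-C1 is 2.38 Å long (0.16).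

At 73% of that stretch the path is not yet at its end: the energy there lies 8.5 kcal/mol above the minimum at the product end of the path. The calculation gives a 0.1 kcal/mol reaction energy in electronic energy between the minima at the two ends of the path at B3LYP-D3(BJ)/def2-SVP in the gas phase.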